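`C/[CH:3]=[CH:9]/[CH2:4][O:8]/[CH:6]=[CH:2]\c1ccc(C#N)cc1`

Start with the ring of atoms in which the bonds change: C2, C6, O8, C4, C9 and C3, six atoms in all. Trace them along the chain in the step as drawn: `C/[CH:3]=[CH:9]/[CH2:4][O:8]/[CH:6]=[CH:2]\c1ccc(C#N)cc1>>C[C@@H:3]([CH:9]=[CH2:4])[C@@H:2](c1ccc(C#N)cc1)[CH:6]=[O:8]`. As drawn, from left to right, this step is a Claisen-type [3,3]-sigmatropic rearrangement of an allyl vinyl or allyl aryl ether, sulfide or amine.

What can you read off the structures? C2-C3 forms and O8-C4 breaks. C6-O8 rises to a double bond, and C4-C9 rises to a double bond. C2-C6 drops to a single bond, and C9-C3 drops to a single bond. Look at the substituents as well: C2 carries a benzene ring with a cyano group, and C3 carries a methyl group. The calculation finds a boat at the saddle point, with the six atoms lying roughly as in the boat form of cyclohexane.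

Now, how high is the barrier of this step? One saddle point can be quoted as several numbers, all correct, so which number do you mean, and how far apart do the numbers lie?

Fix the terms of the discussion at once: unless the sentence names something else, read every energy as electronic energy at ωB97M-V/def2-TZVP on geometries from B3LYP-D3(BJ)/def2-SVP in the gas phase and every barrier as measured from the reactant at its lowest located minimum. Begin with the bare electronic energy, where the step faces a barrier that comes to 34.2 kcal/mol above the reactant at its lowest located minimum, in electronic energy at ωB97M-V/def2-TZVP//B3LYP-D3(BJ)/def2-SVP in the gas phase.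

What does the zero-point energy do? The calculation assigns the step a barrier that comes to 32.5 kcal/mol above the reactant at its lowest located minimum, in electronic energy with zero-point energy at ωB97M-V/def2-TZVP//B3LYP-D3(BJ)/def2-SVP in the gas phase.

Now take enthalpy. With it, the step shows a barrier that comes to 32.2 kcal/mol above the reactant at its lowest located minimum, in enthalpy at ωB97M-V/def2-TZVP//B3LYP-D3(BJ)/def2-SVP in the gas phase. And at the level of the geometries? At B3LYP-D3(BJ)/def2-SVP in the gas phase, enthalpy in place of electronic energy lowers the barrier, counted from the reactant at its lowest located minimum, by 2.0 kcal/mol.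

The free energy of activation is the difference in Gibbs free energy between the transition state and the reactant, the quantity that enters the rate of a step. In its harmonic form, the step carries a barrier that comes to 34.3 kcal/mol above the reactant at its lowest located minimum, in free energy (harmonic, 1 atm) at ωB97M-V/def2-TZVP//B3LYP-D3(BJ)/def2-SVP in the gas phase.

What about the treatment of the low modes? Handled after Grimme, they bring you to a barrier that comes to 33.5 kcal/mol above the reactant at its lowest located minimum, in free energy (low modes after Grimme, 1 atm) at ωB97M-V/def2-TZVP//B3LYP-D3(BJ)/def2-SVP in the gas phase. Once more, what do you see at the level of the geometries? At B3LYP-D3(BJ)/def2-SVP in the gas phase, free energy (low modes after Grimme, 1 atm) in place of electronic energy moves the barrier, counted from the reactant at its lowest located minimum, by 0.7 kcal/mol: the two values count as about the same.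

And the standard state? Change it, and the harmonic treatment gives a barrier that comes to 34.3 kcal/mol above the reactant at its lowest located minimum, in free energy (harmonic, 1 M) at ωB97M-V/def2-TZVP//B3LYP-D3(BJ)/def2-SVP in the gas phase. With the low modes after Grimme, you arrive at a barrier that comes to 33.5 kcal/mol above the reactant at its lowest located minimum, in free energy (low modes after Grimme, 1 M) at ωB97M-V/def2-TZVP//B3LYP-D3(BJ)/def2-SVP in the gas phase.

Where does the step lead? The geometry level gives a reaction energy that comes to -12.0 kcal/mol between the minima at the two ends of the path, in electronic energy at B3LYP-D3(BJ)/def2-SVP in the gas phase. The step has a reaction energy that comes to -15.0 kcal/mol between the minima at the two ends of the path, in electronic energy at ωB97M-V/def2-TZVP//B3LYP-D3(BJ)/def2-SVP in the gas phase.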